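I start with what is drawn. The methyl member is `C[C:2]([C:6](N)=[O:1])=[C:3](C)C`. The amino member is `C[C:3](C)=[C:2](N)[C:6](N)=[O:1]`. In both, C3 carries two methyl groups. In both, C6 carries an amide nitrogen and the carbonyl oxygen O1. C2 sits between C3 and C6. The product of the methyl member is `C[C:2]1=[C:6](N)[O:1][C:3]1(C)C`, a ring of four atoms.

Now the bonds. C3-O1 forms, and that closes the ring. C2-C3 drops to a single bond. C6-C2 rises to a double bond. C6-O1 drops to a single bond. I commit to that bookkeeping for both members.

What is changed? Only the group on C2, methyl in one case and amino in the other. C2 takes no part in the new bond itself. It is next to C3, which does, and it belongs to both carbon-carbon bonds whose order shifts.

What would one expect from the structures alone? The forecaster reasoned that a methyl group on C2 would hardly disturb the conjugated system of carbonyl and alkene. The forecaster mistakenly argued that the amino lone pair, which in fact can delocalise only into the alkene, would conjugate with the carbonyl through C2 and C6 and so would stabilise the reactant. It reasoned from that premise that this stabilisation would be given up on the way to the ring. The forecaster thought that the amino group would also push electron density toward C3, so that both ends of the new bond would be rich in electrons. The forecaster judged that an easier twist about the weakened alkene bond might help the amino member, but that this would count for less. The amino member was therefore expected to face the harder climb.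

Now I need energies, and I fix the convention: energies are given in electronic energy at ωB97M-V/def2-TZVP//B3LYP-D3(BJ)/def2-SVP in the gas phase, unless something else is named, and a barrier is counted from the minimum at the reactant end of the path. On the order of the two barriers, the blind forecast that the methyl member would have the lower barrier holds: the barrier in electronic energy above the minimum at the reactant end of the path at ωB97M-V/def2-TZVP//B3LYP-D3(BJ)/def2-SVP in the gas phase for the methyl member, 52.0 kcal/mol, is lower than that for the amino member, 56.7 kcal/mol. From one member to the other, the calculation gives that the barrier in electronic energy above the minimum at the reactant end of the path at ωB97M-V/def2-TZVP//B3LYP-D3(BJ)/def2-SVP in the gas phase of the amino member lies 4.7 kcal/mol above that of the methyl member. On the size of that difference, the blind forecast of 3.0 kcal/mol for the gap by which the methyl member would lie below the other, both barriers taken in electronic energy above the minimum at the reactant end of the path at ωB97M-V/def2-TZVP//B3LYP-D3(BJ)/def2-SVP in the gas phase, came out 1.7 kcal/mol too small, which counts as a hit.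

Next I look at the transition states. For what follows, the bond orders are of Wiberg's kind, in the IAO basis and the charges are IAO charges, at B3LYP-D3(BJ)/def2-SVP. The new bond joins C3 and O1, and I ask about these two atoms. The calculation finds that the two members are about the same in the charge on C3 and the charge on O1, all at the transition state. As for the place along the path, the transition state is central in both members.

Where does the step end? According to the calculation, the reaction energy in electronic energy between the minima at the two ends of the path at ωB97M-V/def2-TZVP//B3LYP-D3(BJ)/def2-SVP in the gas phase for the methyl member, 29.4 kcal/mol, is lower than that for the amino member, 36.9 kcal/mol.

One more check, at the level of the geometries. There the calculation gives a barrier of 52.8 kcal/mol in electronic energy above the minimum at the reactant end of the path at B3LYP-D3(BJ)/def2-SVP in the gas phase for the methyl member. Beside it stands a barrier of 59.1 kcal/mol in electronic energy above the minimum at the reactant end of the path at B3LYP-D3(BJ)/def2-SVP in the gas phase for the amino member.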